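`COC(=O)[C:9]#[N+:8][N-:6]C.C/[CH:7]=[CH:3]\C=O`

Two bonds have to be made, C9-C7 and N6-C3, and the drawing marks none as broken: `COC(=O)[C:9]#[N+:8][N-:6]C.C/[CH:7]=[CH:3]\C=O>>COC(=O)[C:9]1=[N:8][N:6](C)[C@H:3](C=O)[C@@H:7]1C`. The step drawn here, read from left to right, is a 1,3-dipolar cycloaddition of a nitrile imine to an alkene.

Read the structures atom by atom. In `C[N-:6][N+:8]#[C:9]C(=O)OC` the ester group stands on C9, C9 is triple-bonded to N8, N8 is joined to N6, and N6 bears a methyl group; N8 carries the formal positive charge and N6 the formal negative one. In `C/[CH:7]=[CH:3]\C=O` C7 carries a methyl group, C3 carries the aldehyde group, and the two are doubly bonded. The chain C9, N8, N6 supplies three ring atoms and the pair C7, C3 supplies two, and in `COC(=O)[C:9]1=[N:8][N:6](C)[C@H:3](C=O)[C@@H:7]1C` they close a ring of five atoms. The ester group stays on C9, the methyl group stays on N6, and the aldehyde group stays on C3. C7-C3 drops to a single bond. C9-N8 is drawn triple on the left and double on the right, and N6-N8 is drawn single on both sides. The drawn product carries no formal charges, and C3 and C7 are now stereocentres.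

Energies and bond orders come in from here on. Unless something else is named, an energy here is an electronic energy at B3LYP-D3(BJ)/def2-SVP in the gas phase and a barrier is counted from the complex of the two partners. Bond orders are Wiberg bond orders in the IAO basis. The two distances to watch are C9-C7 and N6-C3. 25% into the stretch of the path in which the bonds change, the electronic energy at B3LYP-D3(BJ)/def2-SVP in the gas phase stands at 6.4 kcal/mol above the complex of the two partners; C9-C7 is 2.32 Å long (bond order 0.22), N6-C3 is 2.58 Å long (0.12).

Where does the transition state lie? The transition state comes at 28% of the stretch of the path in which the bonds change. Counted in bond order, how far have the forming bonds come there? The two forming bonds have made 20% of their change in bond order at the transition state, on average: by that measure (under 40% early, over 60% late) it is early; where it lies on the way, in per cent of the stretch, is another measure. How high is that saddle point? The calculation gives a barrier of 6.5 kcal/mol in electronic energy above the complex of the two partners at B3LYP-D3(BJ)/def2-SVP in the gas phase. Beside that figure stands a barrier of 9.8 kcal/mol in electronic energy above the complex of the two partners at ωB97M-V/def2-TZVP//B3LYP-D3(BJ)/def2-SVP in the gas phase.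

Do C9-C7 and N6-C3 change together or one after the other? Along the path N6-C3 lags behind C9-C7. C9-C7 reaches half of its change at 43% of the stretch of the path in which the bonds change, and N6-C3 reaches half of its change at 64% of that stretch. The path has a single stage.

How long are C9-C7 and N6-C3 by the close of the stretch in which the bonds change? 100% into the stretch of the path in which the bonds change, the electronic energy at B3LYP-D3(BJ)/def2-SVP in the gas phase stands at 41.0 kcal/mol below the complex of the two partners; C9-C7 is 1.53 Å long (bond order 0.97), N6-C3 is 1.62 Å long (0.87). The path goes on beyond the point at 100% of that stretch: the energy there is still 13.4 kcal/mol above the minimum at the product end of the path. The calculation gives a -54.4 kcal/mol reaction energy in electronic energy between the minima at the two ends of the path at B3LYP-D3(BJ)/def2-SVP in the gas phase.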